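What sits at the reacting atoms as drawn? In the imine `C/[N:4]=[CH:8]\C`, a methyl group sits on N4, while a methyl group and a hydrogen sit on C8, and a double bond joins N4 to C8. In the amidine `[H]/N=[C:1](/C)[NH2:3]`, C1 carries a methyl group, an imino group and the amino nitrogen N3, which bears two hydrogens. The whole step is drawn as `C/[N:4]=[CH:8]\C.[H]/N=[C:1](/C)[NH2:3]>>[H]/N=[C:1](/C)[N:4](C)[CH:8](C)[NH2:3]`. By its class are meant the steps of two public data sets, computed anew, that share its pattern of bonds formed, broken and changed in order between the same elements.

Which bonds change? C8-N3 forms, joining the amino nitrogen to the imine carbon. N4-C1 forms, joining the imine nitrogen to the amidine carbon. C1-N3 breaks in the same step, and C8-N4 drops to a single bond.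

Which atoms make up the reacting core? C1, N3, C8 and N4 form a ring of four atoms at the saddle point, and each edge of that ring is one of the four bonds just named.

Which groups stay where they are? The methyl group and the imino group remain on C1, the methyl group remains on N4, and the methyl group and the hydrogen remain on C8. N3 keeps its two hydrogens, and no hydrogen changes its atom in the drawn equation.

What is new in the product? The open chain `[H]/N=[C:1](/C)[N:4](C)[CH:8](C)[NH2:3]` has N3 as an amino group on C8, which now bears two nitrogens, N3 and N4. N4 now bears three carbons: C1, C8 and its methyl group. C1 bears N4 in place of N3.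

Gas phase, electronic energies, barriers from the separated molecules; the geometries come from B3LYP-D3(BJ)/def2-SVP. This step's barrier is 55.8 kcal/mol at B3LYP/def2-SVP and 48.2 kcal/mol at B3LYP-D3(BJ)/def2-SVP: it moves by -7.6 kcal/mol. Over 106 steps of the class, computed alike, that change has a median of -6.7 kcal/mol; its middle eight tenths run from -8.1 kcal/mol to -5.1 kcal/mol: this step lies inside that span. A next step of this class computed alike: its barrier at B3LYP/def2-SVP plus the class's median, give or take 1.6 kcal/mol, is what to expect at B3LYP-D3(BJ)/def2-SVP: it held in eight of ten or more of these steps. For this step the sum is 49.1 kcal/mol and the barrier at B3LYP-D3(BJ)/def2-SVP 48.2 kcal/mol: 0.9 kcal/mol apart, within the allowance; with nothing added the two barriers lie 7.6 kcal/mol apart; this step is itself among the 106 steps counted.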